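Groups first, in the step as drawn: `CC/[CH:7]=[N+:4](/C)[O-:2].C/[CH:6]=[CH:3]\OC(F)(F)F>>CC[C@H:7]1[N:4](C)[O:2][C@H:3](OC(F)(F)F)[C@@H:6]1C`. On the left, C7 carries an ethyl group and a hydrogen and is double-bonded to N4. N4 has a formal plus charge and carries a methyl group and O2, and O2 has the formal minus charge. On the alkene, C6 carries a methyl group, and its double-bond partner C3 carries an oxygen with a trifluoromethyl group on it.

As drawn, from left to right, this step is a 1,3-dipolar cycloaddition of a nitrone to an alkene.

Two bonds form, C7-C6 and O2-C3. C7-N4 drops to a single bond, and so does C6-C3. The ring of the product holds C7, N4, O2, C3 and C6, so it has five members, with the ethyl group on C7 and the methyl group on C6 as ring substituents.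

The saddle point and the minima on both sides were optimised at B3LYP-D3(BJ)/def2-SVP, in gas phase. The transition state is endo, with the methyl group on C6 as reference group, and its reacting atoms form a ring of five atoms.

Open questions for these notes: how high is the barrier at each level, what reaction energy comes with it, and how far does each barrier sit from the one at the geometry's own level?

For all that follows, unless the sentence names something else, read every energy as electronic energy at B3LYP-D3(BJ)/def2-SVP in the gas phase and every barrier as measured from the separated molecules. Starting point: the calculation finds a 10.0 kcal/mol barrier in electronic energy above the separated molecules at B3LYP-D3(BJ)/def2-SVP in the gas phase. Beside that barrier stands a reaction energy that comes to -35.3 kcal/mol in electronic energy between the separate, relaxed molecules of the two sides at B3LYP-D3(BJ)/def2-SVP in the gas phase.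

Every other level is a single point on those geometries. I take them one name after another, beginning with B3LYP/6-31G(d). This single point yields a 19.1 kcal/mol barrier in electronic energy above the separated molecules at B3LYP/6-31G(d)//B3LYP-D3(BJ)/def2-SVP in the gas phase. For the step as a whole it yields a reaction energy that comes to -29.0 kcal/mol in electronic energy between the separate, relaxed molecules of the two sides at B3LYP/6-31G(d)//B3LYP-D3(BJ)/def2-SVP in the gas phase. Set against the starting point, in electronic energy in the gas phase, the change from B3LYP-D3(BJ)/def2-SVP to B3LYP/6-31G(d)//B3LYP-D3(BJ)/def2-SVP raises the barrier, counted from the separated molecules, by 9.1 kcal/mol.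

Next name on my list is PBE0-D3(BJ)/def2-SVP, which uses the basis set of the geometry's own level. Here the step has a 9.2 kcal/mol barrier in electronic energy above the separated molecules at PBE0-D3(BJ)/def2-SVP//B3LYP-D3(BJ)/def2-SVP in the gas phase. The two sides of the reaction stand at a reaction energy that comes to -41.8 kcal/mol in electronic energy between the separate, relaxed molecules of the two sides at PBE0-D3(BJ)/def2-SVP//B3LYP-D3(BJ)/def2-SVP in the gas phase. As for the shift, in electronic energy in the gas phase, the change from B3LYP-D3(BJ)/def2-SVP to PBE0-D3(BJ)/def2-SVP//B3LYP-D3(BJ)/def2-SVP moves the barrier, counted from the separated molecules, by 0.8 kcal/mol: the two values count as about the same.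

Then the pair that shares the other basis set, M06-2X/def2-TZVP and ωB97X-D/def2-TZVP. The first of the pair puts the step at a 17.6 kcal/mol barrier in electronic energy above the separated molecules at M06-2X/def2-TZVP//B3LYP-D3(BJ)/def2-SVP in the gas phase. Its figure for the whole step is a reaction energy that comes to -36.7 kcal/mol in electronic energy between the separate, relaxed molecules of the two sides at M06-2X/def2-TZVP//B3LYP-D3(BJ)/def2-SVP in the gas phase. Note the shift here too: in electronic energy in the gas phase, the change from B3LYP-D3(BJ)/def2-SVP to M06-2X/def2-TZVP//B3LYP-D3(BJ)/def2-SVP raises the barrier, counted from the separated molecules, by 7.6 kcal/mol.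

The second of the pair gives the step an 18.8 kcal/mol barrier in electronic energy above the separated molecules at ωB97X-D/def2-TZVP//B3LYP-D3(BJ)/def2-SVP in the gas phase. Its figure for the whole step is a reaction energy that comes to -35.2 kcal/mol in electronic energy between the separate, relaxed molecules of the two sides at ωB97X-D/def2-TZVP//B3LYP-D3(BJ)/def2-SVP in the gas phase. Last entry in these notes: in electronic energy in the gas phase, the change from B3LYP-D3(BJ)/def2-SVP to ωB97X-D/def2-TZVP//B3LYP-D3(BJ)/def2-SVP raises the barrier, counted from the separated molecules, by 8.8 kcal/mol.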